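`[H]/N=[CH:4]/[NH:1][C:8](N)=[C:5](C)C`

Four atoms, C4, N1, C8 and C5, make up the ring of reacting atoms at the saddle point of the step `[H]/N=[CH:4]/[NH:1][C:8](N)=[C:5](C)C>>[H]/N=[CH:4]/[C:5](C)(C)/[C:8](N)=[N:1]/[H]`. In this step a carbon-carbon bond forms, a carbon-nitrogen bond breaks, a carbon-nitrogen single bond becomes a double bond and a carbon-carbon double bond becomes a single bond; the steps of its class, steps that start from one molecule, taken from two public data sets and computed anew, all share this pattern of bonds between the same elements. Of a structure only the changing bonds, and which of them have an atom in common, decide on membership; 10 non-hydrogen atoms is the largest member's size. The reactant is an open chain, and its backbone runs from an unlabelled imine nitrogen through C4 and N1 to C8 and C5. That imine nitrogen carries one hydrogen and is joined to C4 by a double bond. C4 bears one hydrogen, and its single bond leads to N1. N1 carries one hydrogen and is bonded to both C4 and C8. C8 bears an amino group and is joined to C5 by a double bond. C5 bears two methyl groups and no hydrogen. Four bonds among the labelled atoms change in this step. C5-C4 forms, linking two carbons that N1 and C8 lie between in the reactant chain. N1-C4 breaks. N1-C8 rises to a double bond, and C8-C5 drops to a single bond. The product is again an open chain. Its new centre is C5, a carbon with four carbon neighbours: the two methyl groups, C4 and C8. C4 now bears the imine nitrogen, one hydrogen and C5, while C8 bears the amino group, C5 and a double bond to N1, which ends the chain with its one hydrogen. The two barriers told here count from the minimum at the reactant end of the path; in this class one molecule passes through the saddle point; all at B3LYP-D3(BJ)/def2-SVP, geometries and harmonic frequencies too, as an ideal gas at 298.15 K and 1 atm. Three terms lead from the electronic barrier to the free energy of activation: zero-point energy, thermal enthalpy, and minus the temperature times the entropy, each as a change. For this step the calculation gives 52.7 kcal/mol in electronic energy and 51.1 kcal/mol in free energy: its correction is -1.6 kcal/mol. Over 194 counted steps of the class: a median correction of -1.7 kcal/mol, -3.4 kcal/mol to -0.6 kcal/mol for four in five; this step's correction lies inside that range. An estimate for a further step of the class: its electronic barrier with 1.7 kcal/mol taken off, give or take 1.7 kcal/mol; at least four counted steps in five bear that out. Tried on this step: 52.7 kcal/mol with 1.7 kcal/mol taken off comes to 51.0 kcal/mol; the calculation gives 51.1 kcal/mol: 0.1 kcal/mol off, inside the margin.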